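The bonds to be made and broken lie between the labelled atoms of `COC(=O)[C@@:3]12[C@](C)(S(C)(=O)=O)C[C@@H:4]([CH:1]=[N:9]1)[N:6]=[N:2]2>>COC(=O)[C:3]1=[N:9][CH:1]=[CH:4]C[C@@]1(C)S(C)(=O)=O.[N:6]#[N:2]`. The step drawn here, read from left to right, is a retro-Diels-Alder loss of dinitrogen from the bicyclic adduct of an azine and an alkene. The reactant `COC(=O)[C@:3]12[N:9]=[CH:1][C@H:4](C[C@@]1(C)S(C)(=O)=O)[N:6]=[N:2]2` is a bicycle in which the bridgehead carbons C3 and C4 are joined by three bridges of two atoms each, and every ring has six members. One bridge is the azo unit N2-N6, a second is the imine unit C1-N9, and the third is made of a methylene group and a quaternary carbon. C3 carries the ester group and is bonded to N2, N9 and that quaternary carbon, which itself bears a methyl group and a methylsulfonyl group. C4 carries one hydrogen and is bonded to N6, C1 and the methylene group. Two bonds break, C3-N2 and C4-N6, and the atoms N2 and N6 leave as dinitrogen `[N:6]#[N:2]`, in which N2-N6 rises to a triple bond. No bond forms between atoms that were unbonded. In the ring that stays, C3-N9 rises to a double bond, C1-N9 drops to a single bond and C4-C1 rises to a double bond. The product `COC(=O)[C:3]1=[N:9][CH:1]=[CH:4]C[C@@]1(C)S(C)(=O)=O` is a six-membered ring with N9 as its one nitrogen: C3 now has three neighbours and bears the ester group on the new carbon-nitrogen double bond, and C4 bears its hydrogen on the new carbon-carbon double bond. On geometries from B3LYP-D3(BJ)/def2-SVP throughout: electronic energies in the gas phase, with barriers from the reactant at its lowest located minimum. The barrier of this step: 8.6 kcal/mol at B3LYP-D3(BJ)/def2-SVP; 11.2 kcal/mol at ωB97M-V/def2-TZVP; the move, +2.6 kcal/mol. That move has a median of +3.3 kcal/mol in its class (376 steps computed alike) and runs from +2.8 kcal/mol to +3.8 kcal/mol in eight of ten: this step lies under the lower end of that span. What carries over to a next step computed alike is the barrier at B3LYP-D3(BJ)/def2-SVP plus the class's median, with an allowance of 0.5 kcal/mol, as an estimate of the barrier at ωB97M-V/def2-TZVP: the sum lay that near in eight of ten or more of the steps counted. With nothing added this step's barriers at B3LYP-D3(BJ)/def2-SVP and at ωB97M-V/def2-TZVP lie 2.6 kcal/mol apart; the sum with the median, 11.9 kcal/mol, is 0.7 kcal/mol off, outside the allowance. This step belongs to the 376 steps counted.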